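The forecaster reasoned from the drawn connectivity that everything would hinge on ring size. The reactant `C#[C:3][CH:8](O)[CH:9](C)C` carries an ethynyl group and a hydroxyl group on C8, and next to C8 stands C9 with two methyl groups and the hydrogen H9. The products are `C[C:9](C)=[CH:8]O` and `C#[CH:3]`. To get from one side to the other, C9-H9 breaks, C3-H9 forms, C8-C3 breaks, and C8-C9 rises to a double bond. C3 and C9 are both joined to C8, so the reacting atoms C3, C8, C9 and H9 close a ring of four atoms.

The forecaster argued that a hydrogen passed across so small a ring would have to sit between two carbons pressed toward each other, and that the orbital overlap would be poor. It reasoned that the hydroxyl group on C8 and the two methyl groups on C9 would give some help to the developing double bond, and that the tertiary position of C9 should weaken its bond to H9 somewhat. The forecaster thought that the link between the alkyne carbon and C8 would be a strong one to cut, and that C3 would accept a hydrogen poorly at the angle imposed on it. From the balance of bonds made and bonds lost it expected the barrier to be set by the four-centre arrangement alone, and the guessed barrier was placed accordingly. For the geometry, the forecaster pictured H9 roughly midway between its two carbons, with the two distances to hydrogen expected to lie close to each other. On the look of the saddle point, the forecaster concluded that it should be called central.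

The optimised saddle point is a true one, with a single imaginary frequency of 671i cm-1. The hydrogen is the natural place to begin, and its new partner is C3. The structure has a C3-H9 distance of 1.82 Å at the transition state, against a C3-H9 distance of 1.08 Å at the product end of the path. The blind forecast of 1.45 Å for C3-H9 at the transition state is 0.37 Å shorter than the calculated value. The partner that H9 is leaving is C9. Here the calculation starts from a C9-H9 distance of 1.10 Å at the reactant end of the path and arrives at a C9-H9 distance of 1.24 Å at the transition state. On this second distance, the forecast of 1.40 Å for C9-H9 is 0.16 Å longer than the calculated value. The carbon-carbon link to the ethynyl group completes the geometry: the computed structures show a C8-C3 distance of 1.47 Å at the reactant end of the path and a C8-C3 distance of 2.56 Å at the transition state.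

Distances say where the atoms are; how much bonding remains is a separate question, and for it a convention is needed: by bond order is meant the Wiberg bond order in the IAO basis, by charge the IAO charge, at B3LYP-D3(BJ)/def2-SVP. In these terms, C8-C3 stands at 86% of its change in bond order at the transition state, while C9-H9 stands at 42% of its change in bond order. For the bond to the alkyne carbon, C3-H9 stands at 12% of its change in bond order. The spread among the three is expressed by a synchronicity of 0.58 at the transition state. The charges at the departing carbon go with this: the analysis assigns C3 with a charge of -0.05 e at the reactant end of the path and C3 with a charge of -0.48 e at the transition state. The migrating atom appears as H9 with a charge of 0.13 e at the reactant end of the path and H9 with a charge of 0.28 e at the transition state. The motion along the imaginary mode is distributed differently from the bond orders: of the stretching of the three forming and breaking bonds in the imaginary mode, C3-H9 makes up 60%, and of the stretching of the three forming and breaking bonds in the imaginary mode, C8-C3 makes up 4%. Averaging the bond-order progress, on average the three forming and breaking bonds stand at 47% of their change in bond order at the transition state. As to where on the path the saddle point stands, the blind forecast that the transition state would be central holds: this is a central transition state.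

There remains the height of the saddle point. A word on conventions: what follows is electronic energy at ωB97M-V/def2-TZVP on geometries from B3LYP-D3(BJ)/def2-SVP in the gas phase wherever nothing else is named, with each barrier counted from the minimum at the reactant end of the path. The two ends of the path are separated by a reaction energy of 20.8 kcal/mol in electronic energy between the minima at the two ends of the path at ωB97M-V/def2-TZVP//B3LYP-D3(BJ)/def2-SVP in the gas phase. Two other functionals were applied to the same geometries, and one yields a barrier in electronic energy above the minimum at the reactant end of the path at B3LYP-D3(BJ)/def2-SVP in the gas phase that comes to 87.3 kcal/mol. The other yields a barrier in electronic energy above the minimum at the reactant end of the path at M06-2X/def2-TZVP//B3LYP-D3(BJ)/def2-SVP in the gas phase that comes to 90.8 kcal/mol. The reference value for this discussion is a barrier in electronic energy above the minimum at the reactant end of the path at ωB97M-V/def2-TZVP//B3LYP-D3(BJ)/def2-SVP in the gas phase that comes to 88.6 kcal/mol. The blind forecast of 75.0 kcal/mol for the barrier in electronic energy above the minimum at the reactant end of the path at ωB97M-V/def2-TZVP//B3LYP-D3(BJ)/def2-SVP in the gas phase lies 13.6 kcal/mol under the calculated value.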